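In the step `[N-:4]=[N+:9]=[O:5].COc1cccc([C:1]#[C:3]C)c1>>COc1cccc(-[c:1]2[n:4][n:9][o:5][c:3]2C)c1`, which bonds change, and what barrier does the calculation give for it?

In the alkyne `COc1cccc([C:1]#[C:3]C)c1`, C1 carries a benzene ring with a methoxy group meta to the alkyne, and C3 carries a methyl group. In nitrous oxide, `[N-:4]=[N+:9]=[O:5]`, the chain runs N4, N9, O5: N4 is a terminal nitrogen with a formal negative charge, N9 is the central nitrogen with a formal positive charge, and O5 is the terminal oxygen, with no formal charge. The step drawn here, read from left to right, is a 1,3-dipolar cycloaddition of nitrous oxide to an alkyne.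

Each end of the chain meets one alkyne carbon. Two bonds form: O5-C3 and N4-C1. The product `COc1cccc(-[c:1]2[n:4][n:9][o:5][c:3]2C)c1` holds a new five-membered ring of C1, N4, N9, O5 and C3, with the aryl ring on C1 and the methyl group on C3. The double bonds O5-N9 and N9-N4 and the triple bond C3-C1 of the reactants are now bonds of that ring.

Electronic energies in the gas phase, barriers from the separated molecules; both levels on geometries from B3LYP-D3(BJ)/def2-SVP. 24.4 kcal/mol at B3LYP-D3(BJ)/def2-SVP, 29.9 kcal/mol at ωB97M-V/def2-TZVP: this step's barrier moves by +5.5 kcal/mol between the two. Over 119 steps of the class, computed alike, that change has a median of +5.5 kcal/mol; its middle eight tenths run from +5.1 kcal/mol to +5.8 kcal/mol: this step lies inside that span. Take the barrier at B3LYP-D3(BJ)/def2-SVP of a next step computed alike and add the median of its class; the barrier at ωB97M-V/def2-TZVP should lie within 0.4 kcal/mol of that: eight of ten or more of the steps counted came within the allowance. Before anything is added, this step's two barriers stand 5.5 kcal/mol apart; adding the median gives 29.9 kcal/mol and leaves 0.0 kcal/mol: within the allowance. This step is one of the 119 steps counted.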